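Two bonds have to be made in `CC(=O)[N-:9]/[N+:5](C)=[N:6]/C(F)F.FC(F)(F)[C:4]#[CH:7]>>CC(=O)[N:9]1[N:5](C)[N:6](C(F)F)[C:4](C(F)(F)F)=[CH:7]1`: N6-C4 and N9-C7, and none has to be broken outright. As drawn, from left to right, this step is a 1,3-dipolar cycloaddition of an azimine to an alkyne.

What is each molecule? The azimine `CC(=O)[N-:9]/[N+:5](C)=[N:6]/C(F)F` holds an open chain of three nitrogens: N9, N5 and N6. N9 is the end with the formal negative charge, and it bears an acetyl group. N5 is the middle atom, with the formal positive charge and a methyl group. N6 is the other end, joined to N5 by a double bond as drawn, and it bears a difluoromethyl group. The alkyne `[CH:7]#[C:4]C(F)(F)F` has a triple bond between C4 and C7. C4 bears a trifluoromethyl group, and C7 bears a hydrogen.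

Which end of the chain meets which end of the alkyne? As drawn, N6, the nitrogen with the difluoromethyl group, bonds to C4, the carbon with the trifluoromethyl group. N9, the nitrogen with the acetyl group, bonds to C7, the carbon with the hydrogen. In the calculation, the reacting atoms form a ring of five atoms at the saddle point.

What happens to the bonds already there? N6-N5 drops to a single bond, and C4-C7 drops from a triple to a double bond. And N9-N5? You see it drawn as a single bond on both sides of the arrow.

The product `CC(=O)[N:9]1[CH:7]=[C:4](C(F)(F)F)[N:6](C(F)F)[N:5]1C` is a five-membered ring of three nitrogens and two carbons, and the formal charges are gone. N5 now carries three single bonds, and C4 and C7 share the one double bond of the ring.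

Barriers from the separated molecules, in electronic energy, in the gas phase, on geometries optimised at B3LYP-D3(BJ)/def2-SVP. The barrier of this step: 11.5 kcal/mol at B3LYP/def2-SVP; 3.8 kcal/mol at B3LYP-D3(BJ)/def2-SVP; the move, -7.7 kcal/mol. Eight of ten of the 255 steps of its class computed alike show a move between -10.2 kcal/mol and -7.4 kcal/mol, with a median of -8.8 kcal/mol: this step lies inside that span. Add the class's median to a barrier at B3LYP/def2-SVP: in eight of ten or more of these steps the sum lay within 1.4 kcal/mol of the barrier at B3LYP-D3(BJ)/def2-SVP; on a next step of the class allow for as much. Tried on this step: 2.7 kcal/mol expected, 3.8 kcal/mol found at B3LYP-D3(BJ)/def2-SVP: off by 1.1 kcal/mol, inside the allowance. On the same geometries the more reliable ωB97M-V/def2-TZVP gives this step a barrier of 10.8 kcal/mol.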